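A: How high is the barrier to the ring turn in these two molecules?

B: Begin at the drawings. Here is `[c:5]1(-[c:7]2[cH:1]ccc(OC)[c:8]2F)[c:4](cs[cH:2]1)-[c:6]1cc(c(OC)c(OC)c1)OC`, compound P, with its moving bond at C5-C7, and here is `[cH:11]1nc[n:9][c:15]([c:13]1-[c:14]1[cH:18]cc(c[c:12]1[F:19])F)-[c:10]1[cH:16]cc([N+](=O)[O-])o1`, compound Q, with its moving bond at C13-C14. The source of both geometries and energies is OrbMol v2, a neural network potential.

A: What kind of step do the drawings offer?

B: The step, each time, is a biaryl-type turn through the plane. Each moving bond joins a benzene ring carrying fluorine to a heteroaromatic ring carrying a further aryl ring. That much is alike. The heteroaromatic ring is where they part: compound P has a five-membered thiophene, with C5 between C4 and C2, and compound Q has a six-membered pyrimidine, with C13 between C15 and C11.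

A: On the benzene side, C7 lies between C1 and C8, and C14 lies between C12 and C18. What do all these atoms carry?

B: Of the four atoms beside the axis of compound P, C8 bears a fluorine, C1 bears a hydrogen, C4 bears an aryl ring and C2 bears a hydrogen. Of the four atoms beside the axis of compound Q, C15 bears an aryl ring, C11 bears a hydrogen, C12 bears a fluorine and C18 bears a hydrogen. In compound P, the ring attached through C6 holds three methoxy groups, and a further methoxy group stands on the carbon next to C8. In compound Q, the ring on C10 is a furan with a nitro group, and a second fluorine stands two atoms along from C12.

A: Take compound P first. How does it pass?

B: In the flat form of compound P C4 lines up with C1, and C2 with C8. At the start the twist of one ring against the other of compound P is about 55°, at the transition state 0°, at the end about 55°. A turn about C4-C6 of compound P comes with the motion. At the transition state, where C4 of compound P meets C1, C6···H1 is down to 2.25 Å.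

A: And its energy?

B: Values are gas-phase electronic energy, counted from the starting form. The computation shows a 5.3 kcal/mol barrier for compound P.

A: Each barrier comes from one starting conformer only. Where does the profile finish?

B: The end of compound P lies at 0.0 kcal/mol against the start, which counts as level.

A: What reference stands behind these energies?

B: The potential approximates ωB97M-V/def2-TZVPD.

A: Now compound Q. How does it pass?

B: At the saddle point C15 of compound Q faces C18 and C11 faces C12. The twist of one ring against the other of compound Q moves from about 60° through 7° in the transition state to about 60°. The dihedral angle C15-C13-C14-C12 of compound Q is 172° at the saddle. C10-C15 of compound Q turns as well on the way. Where C15 of compound Q passes C18, the nearest approach is C10···H18 at 2.19 Å. At the saddle point, where C11 of compound Q meets C12, H11···F19 is down to 2.00 Å. At the start C13-C14 of compound Q is 1.48 Å, at the transition state 1.50 Å, at the end 1.48 Å.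

A: And its energy profile?

B: The profile holds a climb of 13.2 kcal/mol to the saddle point for compound Q and a barrier of 8.3 kcal/mol for the way back of compound Q. The end of compound Q lies 4.9 kcal/mol above the start.

A: How do the two barriers compare?

B: The barrier of compound Q is 7.9 kcal/mol higher than that of compound P.

A: Does that gap belong to the moving part alone?

B: These molecules differ in more than the groups beside the axis.

A: And how many routes over the top did the calculation cover?

B: One transition state was found per molecule, and more may exist.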